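`C/[N:7]=[CH:5]\[CH:2]=[CH:1]\N`

Which bonds between C1, C2, C5 and N7 have to be made and broken in `C/[N:7]=[CH:5]\[CH:2]=[CH:1]\N>>C[N:7]1[CH:5]=[CH:2][C@@H:1]1N`, and what barrier does that step carry? Its class: steps of two public data sets, computed anew, in which bonds between the same elements form, break and change their order in the same pattern. One bond has to be made, C1-N7, and none has to be broken outright: three other bonds between these atoms change their order. The reactant has a backbone of four atoms that runs N7, C5, C2, C1, with a double bond between N7 and C5, a single bond between C5 and C2, and a double bond between C2 and C1. N7 carries a methyl group and no hydrogen. C5 and C2 each carry one hydrogen. C1 carries one hydrogen and an amino group. As drawn, the methyl group and C2 stand on the same side of the N7-C5 double bond, while C5 and the amino group stand on opposite sides of the C1-C2 double bond. No atom bears a formal charge on either side of the reaction. N7 and C1 are the two ends of the backbone, so a bond between them closes a ring. C1-N7 forms between those ends, C1-C2 drops to a single bond, C5-N7 drops to a single bond, and C5-C2 rises to a double bond. No atom leaves, and the methyl and amino groups keep their places on N7 and C1. The product is a four-membered ring with its one double bond between C5 and C2; N7 now bears the methyl group and two ring bonds, and C1, a stereocentre as drawn, bears the ring bond to N7, a hydrogen and the amino group. Counted from the minimum at the reactant end of the path: electronic energies, gas phase, geometries from B3LYP-D3(BJ)/def2-SVP throughout. This step's barrier reads 46.4 kcal/mol at M06-2X/def2-TZVP and 44.9 kcal/mol at ωB97M-V/def2-TZVP, a move by -1.5 kcal/mol. The class's own record, 261 steps computed alike: a median move of -1.6 kcal/mol, eight of ten from -2.2 kcal/mol to -1.2 kcal/mol: this step lies inside that span. Add the class's median to a barrier at M06-2X/def2-TZVP: in eight of ten or more of these steps the sum lay within 0.6 kcal/mol of the barrier at ωB97M-V/def2-TZVP; on a next step of the class allow for as much. For this step too the sum came within the allowance: 44.8 kcal/mol, 0.1 kcal/mol from its barrier at ωB97M-V/def2-TZVP; with nothing added the two barriers lie 1.5 kcal/mol apart; this step is itself among the 261 steps counted.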